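`CC[C:1]1=[CH:8][CH:5]=[CH:6]C1.C[N:4]=[O:3]>>CC[C@@:1]12C[C@@H:6]([CH:5]=[CH:8]1)[O:3][N:4]2C`

Of the two atoms of the nitroso group, nitrogen and oxygen, whose charge changes most on the way to the transition state?

The hydrocarbon partner `CC[C:1]1=[CH:8][CH:5]=[CH:6]C1` is a five-membered ring holding a conjugated diene and one methylene group, with an ethyl group on one end of the diene. The other partner `C[N:4]=[O:3]` is a nitroso group bearing a methyl group. In the bicyclic product `CC[C@@:1]12C[C@@H:6]([CH:5]=[CH:8]1)[O:3][N:4]2C` the bonds C1-N4 and C6-O3 are new. For the numbers at the reactant end it matters that where the path begins, the two partners lie side by side in one complex.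

Atom by atom, the IAO charge, at B3LYP-D3(BJ)/def2-SVP, in e at the reactant end of the path, then at the transition state, then at the product end: C1 0.00, 0.08, 0.12; C8 -0.17, -0.15, -0.14; C5 -0.15, -0.11, -0.16; C6 -0.14, -0.10, 0.08; N4 0.09, 0.02, -0.11; O3 -0.24, -0.36, -0.34.

O3 is the terminal oxygen of the nitroso group, joined as drawn to N4 alone; among the labelled atoms O3 has become more negative by 0.12 e on the way to the transition state, more than any other. About half of the shift in charge on the labelled atoms is done by the transition state.

The Wiberg bond orders (IAO basis, at B3LYP-D3(BJ)/def2-SVP) of the bonds that change, again at the reactant end of the path, the transition state and the product end: C1-N4 0.01, 0.56, 0.94; C6-O3 0.00, 0.31, 0.92; C8-C5 1.13, 1.50, 1.91; C1-C8 1.75, 1.24, 0.98; C5-C6 1.81, 1.39, 0.99; N4-O3 1.91, 1.41, 0.94.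

C1 is the diene carbon that bears the ethyl group, and N4 is the methyl-bearing nitrogen; C6 is the unsubstituted diene end next to the ring methylene group. In the exo transition state, where the reacting atoms form a ring of six, at the transition state C1-N4, which forms, has gone through 59% of its change in bond order, the most among the bonds that form or break, and C6-O3, which forms, through 33%, the least. C1-N4 makes up 82% of the stretching of the two forming bonds in the transition state's imaginary mode (360i cm-1): the largest share. Two of the changing bonds end at the oxygen O3, and added up over the changing bonds that end at one atom, the Wiberg orders at the reactant end of the path, at the transition state and at the product end come to: O3 (C6-O3 and N4-O3): 1.91, 1.72, 1.86, lowest at the transition state.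

For this addition of the nitroso group across the diene the calculation gives a barrier in electronic energy above the separated molecules at ωB97M-V/def2-TZVP//B3LYP-D3(BJ)/def2-SVP in the gas phase that comes to 21.7 kcal/mol.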